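`C[N:8](C)Cc1ccco1.[CH3:9][F:4]`

On the left of the scheme stand two molecules. N8 is a neutral tertiary amine nitrogen carrying two methyl groups and a methylene. That methylene leads to a furan ring with five ring atoms, one of them oxygen. C9 is a methyl carbon with three hydrogens, and F4 is its fourth neighbour. As drawn, the reaction is `C[N:8](C)Cc1ccco1.[CH3:9][F:4]>>C[N+:8](C)(Cc1ccco1)[CH3:9].[F-:4]`. The step drawn here, read from left to right, is a Menshutkin reaction (an amine with an alkyl halide). Reading the two sides against each other, N8-C9 forms and C9-F4 breaks. N8 ends up with four carbons and a formal positive charge, and F4 leaves as a fluoride anion. The furan ring and its methylene stand the same on both sides.

The forecaster reasoned that fluoride was a poor leaving group on carbon. It expected methyl fluoride to be a sluggish partner, with a barrier to match. The forecaster argued that the ions formed would need the continuum to carry them. That poor leaving group should pull the transition state toward the product side, and the forecaster concluded that it would be late. It pictured the two bond changes running synchronously. It expected one single stage through one transition state, with no intermediate.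

Now to the calculation, and first its terms. Energies are given in electronic energy at B3LYP-D3(BJ)/ma-def2-SVP (with p functions on hydrogen) in a conductor-like polarizable continuum model of acetonitrile, unless something else is named, and a barrier is counted from the complex of the two partners; the geometries were optimised in that medium too. By bond order is meant the Wiberg bond order in the IAO basis, by charge the IAO charge.

Where does the transition state lie? The transition state comes at 44% of the stretch of the path in which the bonds change. The two contacts to read are those from C9 to N8 and to F4: 44% into the stretch of the path in which the bonds change, the electronic energy at B3LYP-D3(BJ)/ma-def2-SVP (with p functions on hydrogen) in a conductor-like polarizable continuum model of acetonitrile stands at 16.8 kcal/mol above the complex of the two partners; N8-C9 is 2.04 Å long (bond order 0.42), C9-F4 is 1.83 Å long (0.42). The blind forecast that the transition state would be late does not hold: judged by how far the bond changes have come at the transition state, 47% on average (under 40% early, over 60% late), the transition state is central; the per cent of the stretch says where it lies on the way, which is another measure.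

How high is the climb? The calculation gives a barrier of 22.1 kcal/mol in electronic energy above the complex of the two partners at ωB97M-V/def2-TZVP//B3LYP-D3(BJ)/ma-def2-SVP (with p functions on hydrogen) in a conductor-like polarizable continuum model of acetonitrile. Beside it stands a barrier of 16.8 kcal/mol in electronic energy above the complex of the two partners at B3LYP-D3(BJ)/ma-def2-SVP (with p functions on hydrogen) in a conductor-like polarizable continuum model of acetonitrile. The blind forecast of 30.0 kcal/mol for the barrier in electronic energy above the complex of the two partners at B3LYP-D3(BJ)/ma-def2-SVP (with p functions on hydrogen) in a conductor-like polarizable continuum model of acetonitrile lies 13.2 kcal/mol over the calculated value.

The sequence of the two bond changes is the next thing a chemist asks about: the blind forecast that the two bonds would change together along the path is left without a verdict here. For the shape of the path, the forecast that the path would run in one stage holds: the path has a single stage.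

Past the saddle, the atoms to read are still C9, N8 and F4. Around C9, then, 96% into the stretch of the path in which the bonds change, the electronic energy at B3LYP-D3(BJ)/ma-def2-SVP (with p functions on hydrogen) in a conductor-like polarizable continuum model of acetonitrile stands at 3.0 kcal/mol below the complex of the two partners; N8-C9 is 1.56 Å long (bond order 0.88), C9-F4 is 2.33 Å long (0.05). At 96% of that stretch the path is not yet at its end: the energy there lies 6.1 kcal/mol above the minimum at the product end of the path. The step has a reaction energy of -9.1 kcal/mol in electronic energy between the minima at the two ends of the path at B3LYP-D3(BJ)/ma-def2-SVP (with p functions on hydrogen) in a conductor-like polarizable continuum model of acetonitrile.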